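Question: follow the step `COC(=O)O[C:4]1=[CH:1][O:2][C:3]1(C)C>>COC(=O)O[C:4]([CH:1]=[O:2])=[C:3](C)C` from the drawn structures to its barrier and its end.

O2-C3 has to break, and this is the one bond that the drawing breaks; no new link forms between atoms that were apart. As drawn, O2-C1 rises to a double bond, C4-C3 rises to a double bond, and C1-C4 drops to a single bond. The step drawn here, read from left to right, is a four-electron ring opening of a 2H-oxete.

The reactant holds a four-membered ring with one oxygen in it. C3 carries two methyl groups, C1 carries one hydrogen, and C4 carries the carbonate group through an oxygen. In the product, C1 is an aldehyde carbon, while C4 keeps the carbonate oxygen and is double-bonded to C3.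

Throughout, by bond order is meant the Wiberg bond order in the IAO basis, by charge the IAO charge, at B3LYP-D3(BJ)/def2-SVP. Three questions are open. How far has O2-C3 stretched at the transition state? Have the other three bonds kept pace with it? Does charge gather on either end of the breaking bond?

The path opens with an O2-C3 distance of 1.50 Å at the reactant end of the path, and the transition state has an O2-C3 distance of 2.08 Å at the transition state. This saddle point carries a bond order of 0.44 for O2-C3. O2-C3 has made 54% of its change in bond order. The other three bonds show a bond order of 1.36 for O2-C1, a bond order of 1.14 for C4-C3 and a bond order of 1.51 for C1-C4.

For the two ends of the breaking bond, the path starts with O2 with a charge of -0.38 e at the reactant end of the path and C3 with a charge of 0.25 e. The saddle point has O2 with a charge of -0.46 e at the transition state and C3 with a charge of 0.26 e.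

Where does this point lie between reactant and product, and is there any intermediate on the way? The transition state is central, and the path runs in one stage.

How high is the climb, and where does the step end? Here, unless something else is named, an energy here is a free energy (low modes after Grimme, 1 M) at ωB97M-V/def2-TZVP on geometries from B3LYP-D3(BJ)/def2-SVP in the gas phase, and a barrier is counted from the reactant at its lowest located minimum. The calculation gives a barrier of 24.7 kcal/mol in free energy (low modes after Grimme, 1 M) above the reactant at its lowest located minimum at ωB97M-V/def2-TZVP//B3LYP-D3(BJ)/def2-SVP in the gas phase. The step ends with a -26.5 kcal/mol reaction energy in free energy (low modes after Grimme, 1 M) between the reactant and the product, each at its lowest located minimum at ωB97M-V/def2-TZVP//B3LYP-D3(BJ)/def2-SVP in the gas phase.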